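Which bonds have to be made and broken in `C/[N+:1]([O-:7])=[CH:6]/C1CC1.C1[CH:5]=[CH:3]1>>C[N:1]1[O:7][C@H:3]2C[C@H:5]2[C@H:6]1C1CC1`? As drawn, from left to right, this step is a 1,3-dipolar cycloaddition of a nitrone to an alkene. Two bonds form, C6-C5 and O7-C3. No bond is drawn as breaking outright, but C6-N1 drops to a single bond, and so does C5-C3.

What are the two molecules you start from? In the nitrone, N1 carries a methyl group and bears the formal plus charge. O7 is the oxygen on N1 and bears the formal minus charge. C6 is the carbon double-bonded to N1, and it carries one hydrogen and a cyclopropyl group. The partner is cyclopropene, a three-membered ring of carbon atoms. C5 and C3 are its two alkene carbons, each with one hydrogen, and the third ring atom is an unlabelled methylene carbon.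

Which end of the nitrone meets which alkene carbon? Read it from the labels: C6 meets C5, and O7 meets C3. At the saddle point the reacting atoms form a ring of five atoms, and the transition state is exo.

And what do you have at the end? You have a new five-membered ring made of N1, O7, C3, C5 and C6, fused to the three-membered ring through C3 and C5. C3 now bears O7, C5 now bears C6, and the formal charges on N1 and O7 are gone. The product is drawn with a defined configuration at C3, C5 and C6.

Barriers from the separated molecules, in electronic energy, in the gas phase, on geometries optimised at B3LYP-D3(BJ)/def2-SVP. 11.2 kcal/mol at B3LYP/def2-SVP, 3.4 kcal/mol at B3LYP-D3(BJ)/def2-SVP: this step's barrier moves by -7.8 kcal/mol between the two. The class's own record, 299 steps computed alike: a median move of -8.6 kcal/mol, eight of ten from -10.1 kcal/mol to -7.3 kcal/mol: this step lies inside that span. What to allow for on a next step of this class computed alike: 1.5 kcal/mol around the barrier at B3LYP/def2-SVP with the class's median added, as in eight of ten or more of these steps. For this step too the sum came within the allowance: 2.6 kcal/mol, 0.8 kcal/mol from its barrier at B3LYP-D3(BJ)/def2-SVP.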